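A student asks: how high is the barrier of `CC(C)C[C@H:1]([CH:2]=[CH2:4])[O:9][C:3](C)=[NH:8]>>CC(C)C/[CH:1]=[CH:2]\[CH2:4][NH:8][C:3](C)=[O:9]`, and what does its transition state look like?

The forecaster thought first of the driving force, seeing only these structures. It reasoned that an amide carbonyl would be built from a weaker imidate carbon-nitrogen double bond, so the step should run strongly downhill. The forecaster also argued that the barrier should stay up even so. A simple methyl-substituted imidate, it reasoned, would lack the strongly electron-withdrawing groups that would make the nitrogen more nucleophilic (a mistake, as such groups make it less nucleophilic) and the carbon-oxygen bond more ionizable. The forecaster guessed a single figure for the barrier on these two arguments.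

Then you would ask about the geometry, and the forecaster had an answer ready there too. It expected this step to be fairly synchronous, with the breaking bond to the heteroatom tighter than the forming one. The forecaster guessed a length for O9-C1 and a length for N8-C4 from that reasoning. It expected the strong exothermicity to pull the transition state somewhat toward the reactant side. The forecaster judged the bond-order changes to be roughly balanced, and it concluded that the transition state would be central.

Now let us leave expectation and go to the structures themselves, one thing at a time.

As drawn, from left to right, this step is a [3,3]-sigmatropic rearrangement of an allylic imidate to an amide (the Overman type).

Read the drawing with me. N8-C4 forms and O9-C1 breaks. C3-O9 rises to a double bond while N8-C3 drops to a single bond. At the other end of the ring, C1-C2 rises to a double bond and C2-C4 drops to a single bond.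

What does the calculation make of this? The path has a single stage, and the saddle point on it has a single imaginary frequency of 458i cm-1. There the reacting atoms form a ring of six atoms in a chair, lying roughly as in the chair form of cyclohexane. Across that saddle point, N8-C4 makes up 51% of the stretching of the two forming and breaking bonds in the imaginary mode, and O9-C1 makes up 49% of the stretching of the two forming and breaking bonds in the imaginary mode.

Energies come next, and the setting, unless another is named: free energy (harmonic, 1 atm), ωB97M-V/def2-TZVP//B3LYP-D3(BJ)/def2-SVP, the gas phase, with a barrier measured from the reactant at its lowest located minimum. For the step as a whole, the calculation reaches a reaction energy that comes to -14.0 kcal/mol between the reactant and the product, each at its lowest located minimum, in free energy (harmonic, 1 atm) at ωB97M-V/def2-TZVP//B3LYP-D3(BJ)/def2-SVP in the gas phase. The climb to the saddle point comes out as a 43.4 kcal/mol barrier above the reactant at its lowest located minimum, in free energy (harmonic, 1 atm) at ωB97M-V/def2-TZVP//B3LYP-D3(BJ)/def2-SVP in the gas phase. The blind forecast of 33.0 kcal/mol for the barrier in free energy (harmonic, 1 atm) above the reactant at its lowest located minimum at ωB97M-V/def2-TZVP//B3LYP-D3(BJ)/def2-SVP in the gas phase lies 10.4 kcal/mol under the calculated value.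

Take the lengths now, beginning on the oxygen side. The reactant has O9-C1 measuring 1.45 Å at the reactant end of the path, and the optimised saddle point has O9-C1 measuring 1.93 Å at the transition state. The forecast of 1.95 Å for O9-C1 is 0.02 Å longer than the calculated value and counts as a hit.

On the nitrogen side, the finished bond has N8-C4 measuring 1.46 Å at the product end of the path, and the saddle point has N8-C4 measuring 2.16 Å at the transition state. The forecast of 2.15 Å for N8-C4 is 0.01 Å shorter than the calculated value and counts as a hit.

That leaves your second question, and for it we need electrons as well as distances. Bond orders are Wiberg bond orders in the IAO basis and charges are IAO charges, at B3LYP-D3(BJ)/def2-SVP. Look at the two heteroatoms of the ring, atom by atom. For oxygen the calculation has -0.35 e on O9 at the reactant end of the path and -0.46 e on O9 at the transition state. For nitrogen it has -0.51 e on N8 at the reactant end of the path and -0.46 e on N8 at the transition state.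

Around the ring, the saddle point holds a C3-O9 bond order of 1.33 and a C1-C2 bond order of 1.34. Beside them stand an N8-C3 bond order of 1.56 and a C2-C4 bond order of 1.53. The two bonds you asked about most directly show an N8-C4 bond order of 0.32 and an O9-C1 bond order of 0.41.

How far have those two come? N8-C4 has made 33% of its change in bond order, and O9-C1 has made 54% of its change in bond order. These two changes are less evenly balanced than the forecaster expected. On average the two forming and breaking bonds stand at 43% of their change in bond order, and the calculation gives a synchronicity of 0.76 at the transition state. The blind forecast that the transition state would be central holds: this is a central transition state.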